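Two furans meet one and the same dienophile, `[CH2:2]=[C:7](Br)C=O`: the chloro member starts from `Cl[c:3]1[cH:9][cH:1][cH:4]o1`, the ethyl member from `CC[c:3]1[cH:9][cH:1][cH:4]o1`. In both, the varied group stands on C3, the ring carbon next to the furan oxygen, and C3 is itself a reacting atom that gains a new bond. Its partner is C2, the methylene end of the dienophile. The other reacting end of the furan, C4, carries a hydrogen and bonds to C7, which bears the bromine and the aldehyde. The two new bonds are C3-C2 and C4-C7. C9-C1 rises to a double bond, while C3-C9, C1-C4 and C2-C7 drop to single bonds.

What should such a group on C3 do to the barrier? The forecaster reasoned that an ethyl group would raise the furan's occupied orbital and tighten its match with the dienophile. It expected a chlorine to pull electron density inductively and to weaken that interaction. It judged that lone-pair donation from the chlorine would compensate in part. It concluded that the deactivation would outweigh that benefit, and that the ethyl furan should react over the lower barrier, with a gap of definite size between the two members.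

What follows is electronic energy at ωB97M-V/def2-TZVP on geometries from B3LYP-D3(BJ)/def2-SVP in the gas phase wherever nothing else is named, with each barrier counted from the separated molecules. The direction of the effect: the blind forecast that the ethyl member would have the lower barrier holds: the barrier in electronic energy above the separated molecules at ωB97M-V/def2-TZVP//B3LYP-D3(BJ)/def2-SVP in the gas phase for the chloro member, 17.7 kcal/mol, is higher than that for the ethyl member, 16.1 kcal/mol. On its size, the blind forecast of 1.5 kcal/mol for the gap by which the ethyl member would lie below the other, both barriers taken in electronic energy above the separated molecules at ωB97M-V/def2-TZVP//B3LYP-D3(BJ)/def2-SVP in the gas phase, came out 0.1 kcal/mol too small, which counts as a hit. In the calculation, the barrier in electronic energy above the separated molecules at ωB97M-V/def2-TZVP//B3LYP-D3(BJ)/def2-SVP in the gas phase of the chloro member lies 1.6 kcal/mol above that of the ethyl member.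

How far has each forming bond come at the saddle point of each member? By bond order is meant the Wiberg bond order in the IAO basis, at B3LYP-D3(BJ)/def2-SVP. The varied group stands on C3. The bond to look at next is C3-C2, with C4-C7 as its counterpart at the other end of the furan. In the optimised structures, C3-C2 at the transition state of the chloro member, 1.89 Å, is shorter than C4-C7, 2.55 Å, and at the transition state of the chloro member, C4-C7 is less advanced than C3-C2. Turning to the ethyl member, C4-C7 at the transition state of the ethyl member, 2.56 Å, is longer than C3-C2, 1.86 Å, and C3-C2 is further along than C4-C7 at the transition state of the ethyl member.

Across the pair, the two members are about the same in the C3-C2 distance, the C4-C7 distance, the mean share of their change in bond order that the two forming bonds have made and the synchronicity, all at the transition state. Where on the path do these saddle points stand? The transition state is central in both members.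

Where does the step end? Each drawn product has C3 as a saturated carbon bound to the ring oxygen, the varied group, C9 and C2. For the step as a whole, the reaction energy in electronic energy between the separate, relaxed molecules of the two sides at ωB97M-V/def2-TZVP//B3LYP-D3(BJ)/def2-SVP in the gas phase for the ethyl member, -15.4 kcal/mol, is higher than that for the chloro member, -17.0 kcal/mol.

The same pair of barriers can be read once more, from the method that produced the geometries. The barrier in electronic energy above the separated molecules at B3LYP-D3(BJ)/def2-SVP in the gas phase for the chloro member, 12.3 kcal/mol, is higher than that for the ethyl member, 11.1 kcal/mol.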